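The reactant `C=[CH:8][CH2:4][CH:3](N)[NH2:9]` carries two amino groups on one carbon, C3. One of them holds the nitrogen N9. C3 is joined to the methylene carbon C4, and C4 is joined to C8, the inner carbon of a terminal vinyl group. The products are two molecules of the same enamine, `C=CN`, and the drawn structures say which bonds must change to reach them. The bond N9-C8 forms. The bonds C4-C8 and N9-C3 break. The bond C3-C4 rises to a double bond. The reacting atoms C3, C4, C8 and N9 form a ring of four atoms at the transition state, so the amino group moves from C3 to C8 across the very carbon-carbon bond that is lost.

What would one expect from these structures alone? The forecaster reasoned that a shift through four centres should pass through a tight arrangement with some separation of charge. With nothing around the molecule to support such charges, the cost of the step should be well above that of an ordinary rearrangement. The forecaster thought that the second amino group on C3 could feed electron density into C3 as N9 leaves, and that the vinyl carbon could take up the incoming nitrogen. These aids were expected to ease the step only in part. On the sequence, the forecaster argued that N9 could begin to bind to C8 while still attached to C3. The carbon-carbon cleavage was expected to come afterwards. The forecaster pictured a late transition state, and it reasoned that the path would run in two stages over a single saddle, with transfer of the nitrogen and then scission of the chain.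

Two conventions are needed to follow the path. On energies: unless something else is named, an energy here is an electronic energy at B3LYP-D3(BJ)/def2-SVP in the gas phase, and a barrier is counted from the minimum at the reactant end of the path. On bonding: by bond order is meant the Wiberg bond order in the IAO basis.

The place to look on the way up is the nitrogen, which stands between its old partner C3 and its new partner C8. In the calculation, 24% into the stretch of the path in which the bonds change, the electronic energy at B3LYP-D3(BJ)/def2-SVP in the gas phase stands at 57.6 kcal/mol above the minimum at the reactant end of the path; N9-C8 is 1.78 Å long (bond order 0.43), C4-C8 is 1.56 Å long (0.96), N9-C3 is 1.68 Å long (0.81). The next question is where the top of the path lies. The transition state comes at 42% of the stretch of the path in which the bonds change. Regarding the position of the saddle, the blind forecast that the transition state would be late does not hold: judged by how far the bond changes have come, the transition state is central. The climb to it comes out as a barrier in electronic energy above the minimum at the reactant end of the path at B3LYP-D3(BJ)/def2-SVP in the gas phase that comes to 73.0 kcal/mol. A single-point energy on the same geometries yields a barrier in electronic energy above the minimum at the reactant end of the path at ωB97M-V/def2-TZVP//B3LYP-D3(BJ)/def2-SVP in the gas phase that comes to 78.1 kcal/mol. For the height, the blind forecast of 60.0 kcal/mol for the barrier in electronic energy above the minimum at the reactant end of the path at B3LYP-D3(BJ)/def2-SVP in the gas phase lies 13.0 kcal/mol under the calculated value.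

Beyond the saddle the bond to watch is the one between the two carbon atoms C4 and C8. On the descent, 75% into the stretch of the path in which the bonds change, the electronic energy at B3LYP-D3(BJ)/def2-SVP in the gas phase stands at 54.5 kcal/mol above the minimum at the reactant end of the path; N9-C8 is 1.46 Å long (bond order 0.99), C4-C8 is 1.97 Å long (0.37), N9-C3 is 2.40 Å long (0.06). Which of the two breaking bonds goes ahead of the other? Along the path N9-C3 changes before C4-C8. The forming bond and the carbon-carbon bond can be placed on the same scale: N9-C8 reaches half of its change at 30% of the stretch of the path in which the bonds change, and C4-C8 reaches half of its change at 69% of that stretch. As to the sequence, the blind forecast that N9-C8 would change before C4-C8 along the path holds: along the path C4-C8 lags behind N9-C8. The forecast that the path would run in two stages does not hold: the path has a single stage.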